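The bonds to be made and broken carry the atom labels of this reaction: `ClC=[C:5]=[O:8].CC(C)[C:4](C)=[C:3]=O>>CC(C)[C@:4]1(C)/[C:5](=C/Cl)[O:8][C:3]1=O`. As drawn, from left to right, this step is a [2+2] cycloaddition of two ketenes to a 4-alkylidene beta-lactone (the diketene type).

The left-hand molecule, `[O:8]=[C:5]=CCl`, is chloroketene. Its ketene unit runs from a terminal carbon bearing one chlorine and one hydrogen, through the central carbon C5, to the oxygen O8. The right-hand molecule, `C[C:4](=[C:3]=O)C(C)C`, is a disubstituted ketene. Its central carbon C3 carries the ketene oxygen, and its terminal carbon C4 bears a methyl group and an isopropyl group.

Two bonds have to be made. C4-C5 forms between the substituted end of the disubstituted ketene and the central carbon of chloroketene. C3-O8 forms between the central carbon of the disubstituted ketene and the oxygen of chloroketene. Nothing drawn breaks outright. Two double bonds change instead: C4-C3 drops to a single bond, and C5-O8 drops to a single bond. The bonds to chlorine and to the methyl and isopropyl groups stay untouched, as do the other two double bonds of the ketene units.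

What is new in the product, `CC(C)[C@@:4]1(C)[C:3](=O)[O:8]/[C:5]1=C\Cl`, is a four-membered ring of C3, C4, C5 and O8. C3 is now a ring carbonyl carbon, bound to C4 and O8. C4 is a stereocentre bearing the methyl group, the isopropyl group, C3 and C5. C5 is bound to C4 and O8 and carries an exocyclic double bond to the carbon with the chlorine and the hydrogen.

In this class two molecules meet at the saddle point; level, geometries and harmonic frequencies: B3LYP-D3(BJ)/def2-SVP, gas phase; both barriers count from the separated molecules. Zero-point energy is what a molecule's vibrations keep at absolute zero; a barrier takes in its change from starting point to saddle point. This reaction's barrier: 9.4 kcal/mol in electronic energy, 11.3 kcal/mol with zero-point energy; the correction is +1.9 kcal/mol. 272 reactions counted for the class: a median correction of +1.3 kcal/mol, four in five between +0.8 kcal/mol and +1.9 kcal/mol. What to try on a further reaction of the class: add 1.3 kcal/mol, allow a margin of 0.6 kcal/mol; at least four cases in five stayed inside that. This reaction's own sum, 10.7 kcal/mol, misses the computed 11.3 kcal/mol by 0.6 kcal/mol: inside the margin.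

How often such an estimate holds was counted on some computed cases of the class; for further cases it may hold less often.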